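At the reactant end of the path, before any bond has started to change, the two molecules stand as on the left of this scheme: `CC(=O)[N-:8][N+:1](C)=[CH2:5].CC(=O)N[CH:3]=[CH2:7]>>CC(=O)N[C@H:3]1[CH2:5][N:1](C)[N:8](C(C)=O)[CH2:7]1`. The step drawn here, read from left to right, is a 1,3-dipolar cycloaddition of an azomethine imine to an alkene.

Take the azomethine imine, `CC(=O)[N-:8][N+:1](C)=[CH2:5]`. It holds a chain of three atoms: C5, N1 and N8. C5 is a methylene end, a carbon that bears two hydrogens and is joined by a double bond to N1. N1 carries the formal positive charge and a methyl group. N8, joined to N1 by a single bond, carries the formal negative charge and an acetyl group, so the carbonyl carbon of that group stands directly on this reacting nitrogen.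

The alkene, `CC(=O)N[CH:3]=[CH2:7]`, has its two reacting atoms, C3 and C7, joined by a double bond. C7 is again a methylene end, bearing two hydrogens and no other group. C3 bears one hydrogen and an acetamido group: the nitrogen of that group is bonded directly to C3, carries a hydrogen of its own, and has the acetyl group on its other side. At this end of the path, the structures as drawn have no bond between the two molecules.

Two bonds form in the step. C5-C3 forms between the methylene end of the azomethine imine and the carbon of the alkene that bears the acetamido group. N8-C7 forms between the nitrogen that bears the acetyl group and the methylene end of the alkene. One new connection is thus a carbon-carbon bond, the other a nitrogen-carbon bond. No bond breaks outright: C5-N1 drops to a single bond, and C3-C7 drops to a single bond. The two nitrogen atoms stay joined to each other, and neither N1 nor N8 bears a formal charge in the product.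

The product, `CC(=O)N[C@H:3]1[CH2:5][N:1](C)[N:8](C(C)=O)[CH2:7]1`, is a saturated five-membered ring with two adjacent nitrogen atoms. Going round it, C3 is bonded to C5, C5 to N1, N1 to N8, N8 to C7, and C7 back to C3. N1 keeps its methyl group and N8 its acetyl group. C3 keeps its acetamido group and its hydrogen, and it is a stereocentre as drawn. C5 and C7 are now methylene carbons of the ring. The path treated in this discussion runs through the exo transition state.

How far a bond has come means the share that it has made of its change in Wiberg bond order between the path's two ends; energies are electronic, at B3LYP-D3(BJ)/def2-SVP, in the gas phase, counted from the complex of the two partners. 18.9 kcal/mol up to the saddle point, -28.1 kcal/mol from end to end of the path. At the saddle point C5-C3 measures 2.21 Å (bond order 0.36) and N8-C7 measures 2.18 Å (bond order 0.34). The 120 steps of its class, computed alike, have a median of 31% for how far the two forming bonds have come at the saddle point, and eight of ten lie between 27% and 34%; here it is 36% on the mean: this step lies over the upper end of that span. Halved at the median of their reaction energies, -37.5 kcal/mol, these steps show a median of 31% at the saddle points of the more downhill half and of 32% in the other half: within a point of each other: in this class the two halves do not part; this step is of the less downhill half. From class to class: of the 87 classes computed alike, the third whose median reaction energies are the most downhill (-107.9 kcal/mol to -31.5 kcal/mol) has its classes' saddle points at a median of 27%, the middle third 39%, the third at the uphill end (-9.5 kcal/mol to +39.7 kcal/mol) 51%; this step's class, at -37.5 kcal/mol, is of the first third; for related steps textbooks know this direction, the more downhill the earlier the saddle point, as the Hammond postulate. A next step of this step's class has 4 points to allow for around the class's median: eight of ten or more of its steps keep within that.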